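`c1ccc([C:2]#[N+:3][CH2-:1])cc1.FC(F)(F)OC[C:5]#[CH:9]>>FC(F)(F)OC[C:5]1=[CH:9][CH2:1][N:3]=[C:2]1c1ccccc1`

`[CH:2]#[N+:3][CH2-:1].FC(F)(F)OC[C:5]#[CH:9]>>FC(F)(F)OC[C:5]1=[CH:9][CH2:1][N:3]=[CH:2]1`

The pair shown is made of two reactions of a single class: each time, from left to right as drawn, a 1,3-dipolar cycloaddition of a nitrile ylide to an alkyne.

The single change between the two reactions is the group on C2: a phenyl group in the phenyl member, a hydrogen atom in the hydrogen member. On the left-hand side of each reaction stand two molecules. One is the nitrile ylide, a chain of three atoms: C2 is triply bonded to a positively charged N3, and N3 is bonded to C1, a methylene end with a negative formal charge. The other is the alkyne, with the triple bond C5-C9; C9 carries a hydrogen atom, and C5 carries a methylene group linked through oxygen to a trifluoromethyl group. On the right-hand side stands one neutral molecule with a five-membered ring that contains one nitrogen atom. Two bonds are new there: C2-C5 forms and C1-C9 forms, each joining an end of the ylide to an end of the alkyne. No bond is gone. The triple bond C5-C9 is drawn as a double bond on the right-hand side. The carbon-nitrogen triple bond of the ylide also appears as a double bond in the ring, and the two formal charges are gone. The changed group stands directly on an atom whose bonds change: at the end of the ylide on the left-hand side, and on the right-hand side at the ring position between N3 and C5.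

Both reaction energies are defined alike: the difference between the separate, relaxed molecules of the two sides, with the left-hand side subtracted; which member has the lower, that is the more negative, reaction energy is said only for differences above 1.0 kcal/mol; reactants and products keep the structures optimised at B3LYP-D3(BJ)/def2-SVP, where their harmonic frequencies are computed as well; the level B3LYP-D3(BJ)/def2-SVP and the gas phase are common to the four reaction energies; zero-point correction means adding, for each molecule, the energy that its harmonic vibrations keep at absolute zero.

In electronic energy the phenyl member shows a reaction energy of -95.9 kcal/mol, the hydrogen member one of -95.1 kcal/mol; neither is named as the lower, since 0.8 kcal/mol is too close to call.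

In the zero-point-corrected energy, -90.1 kcal/mol is computed as the reaction energy of the phenyl member, -88.7 kcal/mol as that of the hydrogen member; the phenyl member's reaction energy is the lower of the two, by 1.4 kcal/mol.

The hydrogen member's reaction energy less the phenyl member's equals the energy of an exchange on paper, in which the hydrogen member's reaction runs forwards and the phenyl member's backwards.

On going from electronic energy to the zero-point-corrected energy the reaction energy of the phenyl member shifts by +5.8 kcal/mol, the one of the hydrogen member by +6.4 kcal/mol; with its sign, the difference is +0.8 kcal/mol before and +1.4 kcal/mol after the change, 0.6 kcal/mol apart.

For 175 counted pairs from 187 reactions of the class, the median shift of a reaction energy is 5.7 kcal/mol in size, the median change of a difference 0.1 kcal/mol; eight in ten differences change by 0.7 kcal/mol or less; of 99 pairs with a lower member in electronic energy, that member is still the lower in the zero-point-corrected energy in 93, the other one in none, and the call is too close in 6; this pair is one of the pairs counted for the class.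

If a further pair from the class is to be judged, take the difference in the zero-point-corrected energy to be its value in electronic energy: within 0.7 kcal/mol of that value eight times out of ten; the ranking is kept in 93 of 99 ranked pairs; for a single reaction energy the median shift is 5.7 kcal/mol: at least twice a difference's 0.1 kcal/mol; agreement between the two settings is counted; the accuracy of the harmonic treatment is a separate matter.

Held against that rule, this pair's difference changes by 0.6 kcal/mol, within the rule's 0.7 kcal/mol; the call is too close in electronic energy; in the zero-point-corrected energy the lower reaction energy belongs to the phenyl member.

How often such an estimate holds was counted on some computed cases of the class; for further cases it may hold less often.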